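`COc1cccc([C@@:8]2(C)[CH2:5][N:4](C)[C:6]2=O)c1`

The bonds that have to break are C8-C6 and C5-N4, in the reaction `COc1cccc([C@@:8]2(C)[CH2:5][N:4](C)[C:6]2=O)c1>>COc1cccc([C:8](C)=[CH2:5])c1.C[N:4]=[C:6]=O`. No bond forms between atoms that were apart. Instead C8-C5 rises to a double bond, and N4-C6 rises to a double bond.

The reactant holds a four-membered ring. Going round the ring, its atoms are C8, C5, N4 and C6. C8 carries a methyl group and a phenyl ring with a methoxy group meta to C8, and the drawing marks it as a stereocentre. C5 is a methylene group. N4 carries a methyl group. C6 is a carbonyl carbon, joined to C8 and N4. Thus C8-C6 links the carbon bearing the aryl ring to the carbonyl carbon, and C5-N4 links the methylene group to the nitrogen. These two bonds share no atom, and neither do C8-C5 and N4-C6.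

On the right of the arrow stand two molecules. C8 and C5 end up in the alkene `[CH2:5]=[C:8](C)c1cccc(OC)c1`, with C8 still bearing its methyl group and its aryl ring. N4 and C6 end up in the isocyanate `C[N:4]=[C:6]=O`, with N4 still bearing its methyl group and C6 its oxygen. The step drawn here, read from left to right, is a [2+2] cycloreversion of a beta-lactam to an alkene and an isocyanate.

Following this step means watching the energy and the two breaking bonds. Unless something else is named, barriers are counted from the minimum at the reactant end of the path and given in electronic energy, in the gas phase, at B3LYP-D3(BJ)/def2-SVP. The bond orders are of Wiberg's kind, in the IAO basis and the charges are IAO charges. What lengths and bond orders do C8-C6 and C5-N4 have on the climb? The point at 24% of the stretch of the path in which the bonds change has an electronic energy at B3LYP-D3(BJ)/def2-SVP in the gas phase of 38.2 kcal/mol above the minimum at the reactant end of the path, with 1.59 Å for C8-C6 (bond order 0.83), 1.90 Å for C5-N4 (0.77). The path runs in one stage.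

Where does the transition state lie? The transition state is reached at 64% of the stretch of the path in which the bonds change.

How high does it stand? The climb comes out as a 58.4 kcal/mol barrier above the minimum at the reactant end of the path, in electronic energy at B3LYP-D3(BJ)/def2-SVP in the gas phase. Beside that figure stands a 60.7 kcal/mol barrier above the minimum at the reactant end of the path, in electronic energy at ωB97M-V/def2-TZVP//B3LYP-D3(BJ)/def2-SVP in the gas phase.

How far have the two breaking bonds changed in bond order at the transition state? At the transition state the two breaking bonds stand, on average, at 64% of their change in bond order; under 40% counts as early and over 60% as late, so it is late; the per cent of the stretch measures something else, the place on the way.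

Beyond the transition state, what lengths and bond orders do C8-C6 and C5-N4 reach? The point at 98% of the stretch of the path in which the bonds change has an electronic energy at B3LYP-D3(BJ)/def2-SVP in the gas phase of 43.4 kcal/mol above the minimum at the reactant end of the path, with 2.32 Å for C8-C6 (bond order 0.08), 2.40 Å for C5-N4 (0.02). The point at 98% of that stretch is not the path's end: its energy stands 35.1 kcal/mol above the minimum at the product end of the path. The calculation gives an 8.3 kcal/mol reaction energy between the minima at the two ends of the path, in electronic energy at B3LYP-D3(BJ)/def2-SVP in the gas phase.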